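On seeing the structures, the forecaster thought of a group transfer in which a three-atom unit meets one carbon-hydrogen bond of an alcohol. The whole reaction is `C[CH-:5][NH+:8]=[CH2:6].C[CH2:1]O>>C[CH:5]([NH:8][CH3:6])[CH:1](C)O`. As drawn, partner A is `[CH2:6]=[NH+:8][CH-:5]C`, which bears C5, C6 and N8, and partner B is `C[CH2:1]O`, which bears C1 and H1. In partner A, N8 stands between C5 and C6; C5 carries a methyl group and a formal negative charge, C6 is a methylene end, and N8 carries the formal positive charge. In partner B, C1 carries the hydroxyl group, a methyl group and H1. Two bonds form and one breaks: C1-C5 forms, C6-H1 forms, and C1-H1 breaks. The reacting atoms C5, N8, C6, H1 and C1 make up a ring of five atoms at the transition state.

The forecaster reasoned that C5 would attack C1 while H1 would move as a hydride to C6. It reasoned that the lone pairs of the hydroxyl oxygen should steady positive charge arising on C1, so that the hydrogen should leave this carbon with greater ease than it would leave a plain alkyl carbon. The methylene end C6 was expected to take up the hydrogen readily. Against this, the forecaster argued that the carbon-hydrogen bond of the alcohol should be costly to break and that partner A would have to give up its delocalisation. The barrier was therefore expected to exceed that of an ordinary cycloaddition of the same three-atom unit. For the look of the saddle point, the forecaster thought that a strong release of energy should push it toward the reactant side. It reasoned also that a transferring hydrogen would stand roughly midway between the carbon it leaves and the carbon it joins. The forecaster concluded that the transition state should be central, that the new carbon-carbon contact should still be long there, and that the new bond to hydrogen should be partly made.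

The geometry comes next. The carbon-carbon contact in the optimised saddle point appears as C1-C5 measuring 2.63 Å at the transition state, against C1-C5 measuring 1.55 Å at the product end of the path. For this distance, the blind forecast of 2.25 Å for C1-C5 at the transition state came out 0.38 Å too short. The hydrogen in flight is found with C6-H1 measuring 1.31 Å and C1-H1 measuring 1.53 Å. The forecast of 1.40 Å for C6-H1 came out 0.09 Å too long, which counts as a hit. The motion across the saddle point belongs to a single imaginary frequency of 1152i cm-1. Within that mode, of the stretching of the three forming and breaking bonds in the imaginary mode, C1-H1 makes up 56%, and of the stretching of the three forming and breaking bonds in the imaginary mode, C6-H1 makes up 43%. For the third bond, of the stretching of the three forming and breaking bonds in the imaginary mode, C1-C5 makes up 0%.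

The height of the saddle point is the next question, and it needs a convention: what follows is electronic energy at M06-2X/def2-TZVP on geometries from B3LYP-D3(BJ)/def2-SVP in the gas phase wherever nothing else is named, with each barrier counted from the separated molecules. The geometry level itself yields a barrier in electronic energy above the separated molecules at B3LYP-D3(BJ)/def2-SVP in the gas phase that comes to 30.5 kcal/mol. That figure can be taken apart into the cost of reshaping each molecule and what the reshaped molecules give back to each other: the 23.5 kcal/mol of electronic energy to distort partner A, the 43.4 kcal/mol of electronic energy to distort partner B and the electronic interaction energy of -36.4 kcal/mol between them add up to the barrier of 30.5 kcal/mol in electronic energy above the separated molecules at B3LYP-D3(BJ)/def2-SVP in the gas phase. Between the two costs, the electronic distortion energy of partner A at B3LYP-D3(BJ)/def2-SVP in the gas phase, 23.5 kcal/mol, is smaller than that of partner B, 43.4 kcal/mol. The single-point calculation on the same geometry arrives at a barrier in electronic energy above the separated molecules at M06-2X/def2-TZVP//B3LYP-D3(BJ)/def2-SVP in the gas phase that comes to 34.6 kcal/mol. Regarding this height, the blind forecast of 29.0 kcal/mol for the barrier in electronic energy above the separated molecules at M06-2X/def2-TZVP//B3LYP-D3(BJ)/def2-SVP in the gas phase came out 5.6 kcal/mol too low.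

What remains is how far each bond has come when the saddle point is reached. Here charges are IAO charges and bond orders are Wiberg bond orders in the IAO basis, at B3LYP-D3(BJ)/def2-SVP. Of the two new bonds, the bond order of C6-H1 at the transition state, 0.57, is larger than that of C1-C5, 0.29. The breaking bond appears as C1-H1 with a bond order of 0.38 at the transition state. Expressed as progress, C6-H1 has covered 61% of the way to its product bond order, and C1-H1 has covered 60% of the way to its product bond order. For the carbon-carbon bond, C1-C5 has covered 31% of the way to its product bond order. The spread among the three is expressed by a synchronicity of 0.80 at the transition state. In the mean, on average the three forming and breaking bonds stand at 50% of their change in bond order at the transition state. As to the position of the saddle point along the path, the blind forecast that the transition state would be central holds: the transition state is central.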